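How high is the barrier of `COC(=O)[C:4](C)=[N+:2]=[N-:6].C[C:3]#[C:7]c1ccoc1>>COC(=O)[C@@:4]1(C)[N:2]=[N:6][C:7](c2ccoc2)=[C:3]1C`, and how far does that number differ from one level of theory to another?

Start with the bonds. C4-C3 and N6-C7 are the two that form. C4 is the carbon of the diazo unit and carries a methyl group and the ester group; N6 is the terminal nitrogen, joined to C4 through N2. On the other partner, C3 carries a methyl group and C7 carries the furan ring. C4-N2 drops to a single bond. C3-C7, the triple bond of the alkyne, is drawn as a double bond in the product. C4 and N6 are the two ends of the diazo unit, and C3 and C7 are the two ends of the alkyne, so each new bond joins an end to an end. The product ring holds C4, N2, N6, C7 and C3.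

The step drawn here, read from left to right, is a 1,3-dipolar cycloaddition of a diazo compound to an alkyne.

That leaves three questions. How high does the saddle point lie above the separated molecules? Where does the product lie relative to them? And how far do those two figures differ from level to level?

The saddle point and the minima on both sides were optimised at B3LYP-D3(BJ)/def2-SVP in the gas phase. At the saddle point the reacting atoms form a ring of five atoms, and the carbonyl group on C4 is s-trans. Every other level here is a single point on those structures.

Unless something else is named, an energy here is an electronic energy at B3LYP-D3(BJ)/def2-SVP in the gas phase and a barrier is counted from the separated molecules. The step has a 15.5 kcal/mol barrier above the separated molecules, in electronic energy at B3LYP-D3(BJ)/def2-SVP in the gas phase. It comes with a -45.5 kcal/mol reaction energy between the separate, relaxed molecules of the two sides, in electronic energy at B3LYP-D3(BJ)/def2-SVP in the gas phase.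

Now take the first single point, M06-2X/6-311+G(d,p). For the saddle point, the calculation has a 19.6 kcal/mol barrier above the separated molecules, in electronic energy at M06-2X/6-311+G(d,p)//B3LYP-D3(BJ)/def2-SVP in the gas phase. The two sides of the step stand apart by a -46.2 kcal/mol reaction energy between the separate, relaxed molecules of the two sides, in electronic energy at M06-2X/6-311+G(d,p)//B3LYP-D3(BJ)/def2-SVP in the gas phase. Set beside the geometry's own level, from B3LYP-D3(BJ)/def2-SVP to M06-2X/6-311+G(d,p)//B3LYP-D3(BJ)/def2-SVP the barrier, counted from the separated molecules, rises by 4.1 kcal/mol; both barriers are in electronic energy in the gas phase.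

The next level, ωB97X-D/6-311+G(d,p), keeps that basis set and takes another functional. The saddle point now comes out with a 20.5 kcal/mol barrier above the separated molecules, in electronic energy at ωB97X-D/6-311+G(d,p)//B3LYP-D3(BJ)/def2-SVP in the gas phase. For the two sides, the computed figure is a -49.0 kcal/mol reaction energy between the separate, relaxed molecules of the two sides, in electronic energy at ωB97X-D/6-311+G(d,p)//B3LYP-D3(BJ)/def2-SVP in the gas phase. Against the geometry's own level, from B3LYP-D3(BJ)/def2-SVP to ωB97X-D/6-311+G(d,p)//B3LYP-D3(BJ)/def2-SVP the barrier, counted from the separated molecules, rises by 5.0 kcal/mol; both barriers are in electronic energy in the gas phase.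

The final level, ωB97X-D/def2-TZVP, keeps that functional and takes another basis set. Here the saddle point has a 22.7 kcal/mol barrier above the separated molecules, in electronic energy at ωB97X-D/def2-TZVP//B3LYP-D3(BJ)/def2-SVP in the gas phase. The two sides show a -46.3 kcal/mol reaction energy between the separate, relaxed molecules of the two sides, in electronic energy at ωB97X-D/def2-TZVP//B3LYP-D3(BJ)/def2-SVP in the gas phase. Once more against the geometry's own level, from B3LYP-D3(BJ)/def2-SVP to ωB97X-D/def2-TZVP//B3LYP-D3(BJ)/def2-SVP the barrier, counted from the separated molecules, rises by 7.2 kcal/mol; both barriers are in electronic energy in the gas phase.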